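`c1cncc([C:6](=[O:1])[SiH3:9])c1`

Si9-O1 has to be made and Si9-C6 has to be broken in `c1cncc([C:6](=[O:1])[SiH3:9])c1>>c1cncc([C:6][O:1][SiH3:9])c1`.

The step drawn here, read from left to right, is a 1,2-shift of silicon from carbon to oxygen in an acylsilane.

What is the molecule on the left? It is a pyridine ring with an acyl carbon, C6, attached to the ring carbon meta to the nitrogen. C6 is double-bonded to O1 and single-bonded to Si9, and the silyl group on C6 consists of Si9 with three hydrogens.

What is the molecule on the right? It is a carbene on the same pyridine ring. C6 has two neighbours, the ring carbon and O1, and as drawn it carries no hydrogen and no formal charge. O1 bridges C6 and Si9, and the silyl group now stands on oxygen, as a silyloxy group on the carbene carbon.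

What becomes of the carbon-oxygen link? C6-O1 drops to a single bond.

The comparison is of electronic energies in the gas phase; the two levels differ in how the energy is computed, not in the structures: the geometries are those of B3LYP-D3(BJ)/def2-SVP; reaction energies are differences between the reactant and the product, each at its lowest located minimum. For this step the calculation gives a reaction energy of 33.1 kcal/mol at B3LYP-D3(BJ)/def2-SVP and of 26.4 kcal/mol at ωB97M-V/def2-TZVP; that is a shift of -6.7 kcal/mol. Over 105 counted steps of this class, the shift has a median of -6.6 kcal/mol, eight of ten from -6.9 kcal/mol to -6.3 kcal/mol; this step, one of those counted, lies inside that span. Given a further step of the class, the estimate of the reaction energy at ωB97M-V/def2-TZVP is the value at B3LYP-D3(BJ)/def2-SVP less 6.6 kcal/mol, allowing 0.3 kcal/mol (how far that span reaches from its median); it is the shift's spread that the margin measures: how near either level comes to the true value is another matter. For this step the rule yields 33.1 kcal/mol less 6.6 kcal/mol, that is 26.5 kcal/mol, where ωB97M-V/def2-TZVP gives 26.4 kcal/mol, a gap of 0.1 kcal/mol, inside the margin.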